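`COCC(C)(C)[C:9]1([Cl:5])[N:8]=[N:6]1`

C9-N8 and C9-N6 are the two bonds that have to break in `COCC(C)(C)[C:9]1([Cl:5])[N:8]=[N:6]1>>COCC(C)(C)[C:9][Cl:5].[N:8]#[N:6]`, and no bond has to be made between atoms that start apart. As drawn, from left to right, this step is a loss of dinitrogen from a diazirine to a carbene.

What is the starting molecule? `COCC(C)(C)[C:9]1([Cl:5])[N:8]=[N:6]1` holds a three-membered ring of C9, N8 and N6, with a double bond between N8 and N6.

What sits at the ring atoms? C9 carries two groups outside the ring. One is the chlorine atom Cl5. The other is a quaternary carbon that bears two methyl groups and a methylene group ending in a methoxy group. N8 and N6 carry no substituent: each is bonded to C9 and to the other nitrogen.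

What is new in the products? N8 and N6 leave as one molecule, `[N:8]#[N:6]`, and N8-N6 rises to a triple bond. C9 now bears two substituents, Cl5 and the quaternary carbon, and is the carbene carbon of `COCC(C)(C)[C]Cl`.

In the steps of this class one molecule passes through the saddle point; either barrier is a height above the reactant at its lowest located minimum; energies, harmonic frequencies and geometries are from B3LYP-D3(BJ)/def2-SVP, gas phase. Zero-point energy is what a molecule's vibrations keep at absolute zero; a barrier takes in its change from starting point to saddle point. -2.3 kcal/mol: that is the correction of this step, whose barrier is 35.4 kcal/mol in electronic energy and 33.1 kcal/mol with zero-point energy. Over 106 counted steps of the class: a median correction of -2.2 kcal/mol, -2.4 kcal/mol to -1.7 kcal/mol for four in five; this step's correction lies inside that range. For a further step of the class: its electronic barrier less 2.2 kcal/mol, margin 0.5 kcal/mol: enough in at least four of five counted steps. On this step the rule predicts 33.2 kcal/mol, the calculation finds 33.1 kcal/mol, 0.1 kcal/mol away, inside the margin.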